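I start at the reactant end of the path, with the reaction as drawn: `C/[N+:2]([CH2-:5])=[CH:7]/C.CCOC[C:8]#[CH:6]>>CCOC[C:8]1=[CH:6][C@H:7](C)[N:2](C)[CH2:5]1`. I take the left side apart. One partner has N2 at its centre. N2 carries a methyl group and a positive formal charge. C5 is a methylene end on N2, and it carries the negative formal charge. C7 is joined to N2 by a double bond, and C7 bears a methyl group and a hydrogen. The other partner is a terminal alkyne. C8 and C6 share the triple bond. C6 bears a hydrogen. C8 bears an ethoxymethyl chain, a methylene joined through oxygen to an ethyl group.

The step drawn here, read from left to right, is a 1,3-dipolar cycloaddition of an azomethine ylide to an alkyne.

Now the right side. C7-C6 forms. C5-C8 forms. I count two new bonds. The product holds a five-membered ring. I walk round it: C8, C6, C7, N2, C5, and back to C8. C7-N2 drops to a single bond. C6-C8 drops to a double bond. N2 keeps its methyl group and carries no charge in the product. C7 keeps its methyl group and is a stereocentre in the product. C8 keeps the ethoxymethyl chain.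

That settles the structures. Now I want numbers, and I fix the terms. Here the level is B3LYP-D3(BJ)/def2-SVP in the gas phase, energies are told in electronic energy and a barrier is measured from the complex of the two partners, save where something else is named. Bond orders are Wiberg bond orders in the IAO basis.

I look at the gap between C7 and C6, and at the gap between C5 and C8. Once 25% of the stretch of the path in which the bonds change lies behind, the electronic energy at B3LYP-D3(BJ)/def2-SVP in the gas phase has come to 3.4 kcal/mol above the complex of the two partners; C7-C6 measures 2.49 Å (bond order 0.20), C5-C8 measures 2.54 Å (0.19).

Where on this stretch does the transition state lie? The transition state comes at 26% of the stretch of the path in which the bonds change.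

How high is that saddle point? The calculation gives a 3.4 kcal/mol barrier at B3LYP-D3(BJ)/def2-SVP in the gas phase, in electronic energy, above the complex of the two partners. Beside it I set a 4.8 kcal/mol barrier at ωB97M-V/def2-TZVP//B3LYP-D3(BJ)/def2-SVP in the gas phase, in electronic energy, above the complex of the two partners.

How far have the forming bonds got there, on the scale of bond order? The two forming bonds have made 19% of their change in bond order at the transition state, on average: by that measure (under 40% early, over 60% late) it is early; where it lies on the way, in per cent of the stretch, is another measure.

Which of C7-C6 and C5-C8 has come further at that point? C7-C6 and C5-C8 are about equally far along at the transition state.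

And along the path, do C7-C6 and C5-C8 change together or one after the other? Along the path C7-C6 and C5-C8 change together. I pin that down bond by bond. C7-C6 reaches half of its change at 49% of the stretch of the path in which the bonds change, and C5-C8 reaches half of its change at 51% of that stretch. Along the path the bonds change in one stage.

Back to the same two pairs of atoms, C7 with C6 and C5 with C8. Once 74% of the stretch of the path in which the bonds change lies behind, the electronic energy at B3LYP-D3(BJ)/def2-SVP in the gas phase has come to 30.1 kcal/mol below the complex of the two partners; C7-C6 measures 1.87 Å (bond order 0.81), C5-C8 measures 1.92 Å (0.78). From the point at 74% of that stretch the energy has 48.8 kcal/mol yet to fall to the minimum at the product end of the path. For the step I note a -78.9 kcal/mol reaction energy at B3LYP-D3(BJ)/def2-SVP in the gas phase, in electronic energy, between the minima at the two ends of the path.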